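We begin with the groups on the reacting atoms of `CC[N+:5](=[CH2:2])[O-:3].FC(F)(F)[C:4]1=[CH:6]CCC1>>CC[N:5]1[CH2:2][C@:4]2(C(F)(F)F)CCC[C@@H:6]2[O:3]1`. On the left, C2 is a methylene end double-bonded to N5, N5 carries the ethyl group and the positive charge, and O3, bonded to N5, holds the negative charge. In the second reactant, C4 carries the trifluoromethyl group and is double-bonded to C6, which bears one hydrogen, and both sit in a five-membered carbon ring. We draw C2-C4 and O3-C6 as new bonds, so a new five-membered ring closes through C2, C4, C6, O3 and N5. C2-N5 drops to a single bond, and C4-C6 drops to a single bond.

The step drawn here, read from left to right, is a 1,3-dipolar cycloaddition of a nitrone to an alkene. The ring that holds the reacting double bond sits under the dipole's middle atom, and the group on that ring's reacting carbon points away from that atom.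

What should we write for the barrier? The forecaster reasoned that the new quaternary carbon and the fused framework would raise the barrier relative to a terminal alkene. It thought that the trifluoromethyl group would lower the alkene's orbital energies and offset part of this. And the reaction energy? The forecaster reasoned that two pi bonds would be traded for two new single bonds and that the nitrone's charge separation would be discharged into a neutral ring. It expected the fused bicycle and the quaternary carbon to reduce that gain.

One convention goes on the board before any number: unless the sentence names something else, read every energy as electronic energy at ωB97M-V/def2-TZVP on geometries from B3LYP-D3(BJ)/def2-SVP in the gas phase and every barrier as measured from the separated molecules. The calculation arrives at a 12.7 kcal/mol barrier in electronic energy above the separated molecules at ωB97M-V/def2-TZVP//B3LYP-D3(BJ)/def2-SVP in the gas phase. The blind forecast of 16.0 kcal/mol for the barrier in electronic energy above the separated molecules at ωB97M-V/def2-TZVP//B3LYP-D3(BJ)/def2-SVP in the gas phase was 3.3 kcal/mol too high.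

Now we leave the bare electronic number behind. The first new line is a 14.2 kcal/mol barrier in electronic energy with zero-point energy above the separated molecules at ωB97M-V/def2-TZVP//B3LYP-D3(BJ)/def2-SVP in the gas phase. Beneath it we write a 13.5 kcal/mol barrier in enthalpy above the separated molecules at ωB97M-V/def2-TZVP//B3LYP-D3(BJ)/def2-SVP in the gas phase. The free energy of activation is the gap in Gibbs energy between the saddle point and the starting molecules, the quantity that enters the rate constant of transition state theory. That quantity appears as a 27.7 kcal/mol barrier in free energy (harmonic, 1 atm) above the separated molecules at ωB97M-V/def2-TZVP//B3LYP-D3(BJ)/def2-SVP in the gas phase. The low modes and the standard state come next, with a 26.3 kcal/mol barrier in free energy (low modes after Grimme, 1 M) above the separated molecules at ωB97M-V/def2-TZVP//B3LYP-D3(BJ)/def2-SVP in the gas phase.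

Now we hold the geometries still and change the level. On the geometries optimised at B3LYP-D3(BJ)/def2-SVP, the saddle point's and those of the minima on both sides, the barrier in electronic energy above the separated molecules in the gas phase comes to 6.2 kcal/mol at B3LYP-D3(BJ)/def2-SVP, 6.2 kcal/mol at B3LYP-D3(BJ)/6-31G(d), 8.0 kcal/mol at M06-2X/6-31G(d), 5.2 kcal/mol at PBE0-D3(BJ)/def2-SVP and 12.7 kcal/mol at ωB97M-V/def2-TZVP.

Continuum solvent goes on the board last. Going from the gas phase to the SMD (solvation model based on density) continuum model of acetonitrile at B3LYP-D3(BJ)/def2-SVP, in electronic energy, raises the barrier, counted from the separated molecules, by 2.5 kcal/mol.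

Where does the step lead? The path closes with a reaction energy of -28.0 kcal/mol in electronic energy between the minima at the two ends of the path at ωB97M-V/def2-TZVP//B3LYP-D3(BJ)/def2-SVP in the gas phase. Our final line carries a reaction energy of -39.4 kcal/mol in electronic energy between the separate, relaxed molecules of the two sides at ωB97M-V/def2-TZVP//B3LYP-D3(BJ)/def2-SVP in the gas phase. The blind forecast of -30.0 kcal/mol for the reaction energy in electronic energy between the separate, relaxed molecules of the two sides at ωB97M-V/def2-TZVP//B3LYP-D3(BJ)/def2-SVP in the gas phase was 9.4 kcal/mol too high.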